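Start with me at the reactant end, where the two molecules are still exactly as drawn. One is the diazo ester `COC(=O)[C:1](C)=[N+:5]=[N-:7]`, the other the bromoalkyne `C[C:3]#[C:8]Br`. Look at what each atom carries. C1 bears a methyl group and the ester group and is joined to N5, which holds the formal positive charge; N7 is the terminal nitrogen with the formal negative charge. In the alkyne, C3 carries the methyl group and C8 carries the bromine.

Now look at the product, `COC(=O)[C@:1]1(C)[N:5]=[N:7][C:8](Br)=[C:3]1C`. What has to happen to get there? C1-C3 forms and N7-C8 forms, so a ring of five atoms closes. Inside it, C1-N5 drops to a single bond, and the triple bond C3-C8 is drawn as a double bond in the product. C1 ends up with four different neighbours, and the bromine still sits on C8, next to N7.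

That leaves you with questions which the drawings cannot answer. How does the path run? Where on it does the transition state lie? How high is the climb? And where do the two new bonds stand at each place you stop?

Two conventions, and then we walk. For the energies, the level is B3LYP-D3(BJ)/def2-SVP in the gas phase and the energies are given in electronic energy, unless something else is named; a barrier is counted from the complex of the two partners. For the bonds, by bond order is meant the Wiberg bond order in the IAO basis.

Take the general course of the path, where the path runs in one stage. At the saddle point the reacting atoms make a ring of five atoms, with the ester carbonyl group s-trans to the C1-N5 bond.

Our opening stop is near the start of the stretch. Keep your eye on the two gaps, from C1 to C3 and from N7 to C8: 3% into the stretch of the path in which the bonds change, the electronic energy at B3LYP-D3(BJ)/def2-SVP in the gas phase stands at 15.9 kcal/mol above the complex of the two partners; C1-C3 is 2.65 Å long (bond order 0.06), N7-C8 is 2.54 Å long (0.07).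

Where is the top? In the calculation, the transition state lies at 32% of the stretch of the path in which the bonds change, and judged by how far the bond changes have come, the transition state is early. How high is it? The path's own summit corresponds to a barrier in electronic energy above the complex of the two partners at B3LYP-D3(BJ)/def2-SVP in the gas phase that comes to 22.8 kcal/mol. On the same geometries, the second method yields a barrier in electronic energy above the complex of the two partners at ωB97M-V/def2-TZVP//B3LYP-D3(BJ)/def2-SVP in the gas phase that comes to 24.5 kcal/mol.

You will want to know how the two new bonds are placed along the stretch. For the carbon-carbon bond, C1-C3 is half changed at 50% of the stretch of the path in which the bonds change; for the nitrogen-carbon bond, N7-C8 is half changed at 52% of that stretch.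

Now go past the summit toward the product end. Look again at the same two distances, at their bond orders, and at the sign of the energy: 74% into the stretch of the path in which the bonds change, the electronic energy at B3LYP-D3(BJ)/def2-SVP in the gas phase stands at 4.8 kcal/mol below the complex of the two partners; C1-C3 is 1.85 Å long (bond order 0.77), N7-C8 is 1.76 Å long (0.80).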